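What has to change, bond by bond, in `C/[CH:3]=[CH:9]/[CH:5]=[CH:8]/CO.N#C[C:2]#[CH:7]>>C[C@@H:3]1[CH:9]=[CH:5][C@H:8](CO)[C:2](C#N)=[CH:7]1`, and how high is the barrier of that step?

Two bonds have to be made, C3-C7 and C8-C2, and no bond has to break outright. As drawn, from left to right, this step is a Diels-Alder reaction with an alkyne as the dienophile.

Let us take the two molecules in turn. The diene is `C/[CH:3]=[CH:9]/[CH:5]=[CH:8]/CO`, an open chain whose double bonds C3-C9 and C5-C8 are joined through the single bond C9-C5. C3, at one end of that unit, bears a methyl group and one hydrogen. C8, at the other end, bears a hydroxymethyl group and one hydrogen. The alkyne is `N#C[C:2]#[CH:7]`. Its triple bond is C7-C2: C7 is the terminal carbon and bears one hydrogen, and C2 bears the cyano group.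

Now pair the ends as drawn. C3 bonds to C7 and C8 bonds to C2, so the methyl-bearing end meets the carbon with the hydrogen, and the hydroxymethyl-bearing end meets the carbon with the cyano group. C3-C9 drops to a single bond, and so does C5-C8. C9-C5 rises to a double bond. C7-C2 goes from a triple bond to a double bond. At the transition state the reacting atoms form a ring of six atoms.

The product is `C[C@@H:3]1[CH:9]=[CH:5][C@H:8](CO)[C:2](C#N)=[CH:7]1`, a six-membered carbon ring closed by the two new bonds. C3 and C8 now have four single bonds each and are drawn as stereocentres, with the methyl group on C3 and the hydroxymethyl group on C8. C2 bears the cyano group and C7 its hydrogen.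

Geometries from B3LYP-D3(BJ)/def2-SVP; on them electronic energies in the gas phase, barriers from the separated molecules. The barrier of this step: 9.8 kcal/mol at B3LYP-D3(BJ)/def2-SVP; 17.0 kcal/mol at ωB97M-V/def2-TZVP; the move, +7.2 kcal/mol. Of its class 78 steps are computed alike: for them that move has a median of +5.5 kcal/mol, and eight of ten lie between +3.9 kcal/mol and +7.8 kcal/mol: this step lies inside that span. A next step of this class computed alike: its barrier at B3LYP-D3(BJ)/def2-SVP plus the class's median, give or take 2.3 kcal/mol, is what to expect at ωB97M-V/def2-TZVP: it held in eight of ten or more of these steps. On this step itself 9.8 kcal/mol with the median added gives 15.3 kcal/mol, 1.7 kcal/mol from the 17.0 kcal/mol at ωB97M-V/def2-TZVP: within that allowance; with nothing added the two barriers lie 7.2 kcal/mol apart; this step is one of the 78 steps counted.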